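Let us start at the board with the methyl member as drawn: `C[C:8]#[N+:3][CH2-:2].C[C:6](C)=[CH:5]C(F)(F)F>>C[C:8]1=[N:3][CH2:2][C@H:5](C(F)(F)F)[C:6]1(C)C`. On the left stands `[CH2-:2][N+:3]#[C:8]C`, with a methyl group on C8 and a methylene end at C2. The alkene `C[C:6](C)=[CH:5]C(F)(F)F` carries two methyl groups on C6 and a trifluoromethyl group on C5. For the hydrogen member we rub out that methyl group and write `[CH:8]#[N+:3][CH2-:2]`, with a hydrogen on C8; the alkene stays as it is. In both members two new bonds form, C8-C6 and C2-C5, while C8-N3 drops from a triple to a double bond and C6-C5 drops to a single bond. The product of the methyl member, `C[C:8]1=[N:3][CH2:2][C@H:5](C(F)(F)F)[C:6]1(C)C`, holds a five-membered ring with one nitrogen in it. So the one change sits directly on C8, an atom that gains a bond, and the new partner of C8 is C6, the carbon with the two methyl groups.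

The forecaster reasoned that a methyl group on C8 would feed electron density into the dipole and help the reaction along. It expected a penalty from bringing that methyl group up to C6, and it judged that this penalty would outweigh the electronic help. The forecaster concluded that the hydrogen member should have the lower barrier, and it guessed a figure for the gap.

Time for energies: the level is ωB97M-V/def2-TZVP//B3LYP-D3(BJ)/def2-SVP in the gas phase, the energies are given in electronic energy and a barrier is counted from the separated molecules, unless something else is named. The blind forecast that the hydrogen member would have the lower barrier does not hold: the barrier in electronic energy above the separated molecules at ωB97M-V/def2-TZVP//B3LYP-D3(BJ)/def2-SVP in the gas phase for the methyl member, 4.0 kcal/mol, is lower than that for the hydrogen member, 5.8 kcal/mol. On the size of the gap, the blind forecast of 1.5 kcal/mol for the gap by which the hydrogen member would lie below the other, both barriers taken in electronic energy above the separated molecules at ωB97M-V/def2-TZVP//B3LYP-D3(BJ)/def2-SVP in the gas phase, came out 3.3 kcal/mol too large. With the methyl group on C8, the barrier in electronic energy above the separated molecules at ωB97M-V/def2-TZVP//B3LYP-D3(BJ)/def2-SVP in the gas phase of the methyl member lies 1.8 kcal/mol below that of the hydrogen member.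

What do the two transition states look like? First the conventions for what we write next: the charges are IAO charges and the bond orders are of Wiberg's kind, in the IAO basis, at B3LYP-D3(BJ)/def2-SVP. The transition state is early in both members. We begin at C8, the atom that carries the change. The charge on C8 at the transition state of the hydrogen member, -0.11 e, is more negative than that at the transition state of the methyl member, 0.06 e. At C2 we write -0.22 e on C2 at the transition state of the hydrogen member beside -0.24 e on C2 at the transition state of the methyl member. Then come the two new bonds and the alkene carbons. The two members are about the same in the share of its change in bond order that C8-C6 has made, the share of its change in bond order that C2-C5 has made, the charge on C6 and the charge on C5, all at the transition state. Where the step ends, the reaction energy in electronic energy between the separate, relaxed molecules of the two sides at ωB97M-V/def2-TZVP//B3LYP-D3(BJ)/def2-SVP in the gas phase for the hydrogen member, -76.1 kcal/mol, is higher than that for the methyl member, -78.4 kcal/mol. We close with a second pair of barriers, where the barrier in electronic energy above the separated molecules at B3LYP-D3(BJ)/def2-SVP in the gas phase for the methyl member, 0.4 kcal/mol, is lower than that for the hydrogen member, 2.6 kcal/mol.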